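How high is the barrier when this iron complex hands a hydrogen to the aldehyde? Good question, and the drawing comes first.

`c1coc(-c2ncc([CH:6]=[O:5])cn2)c1.[FeH2:8]<-1<-2(<-[P:9](C(C)C)(CC[NH:4]2CC[P:3]1(C(C)C)C(C)C)C(C)C)<-[C-]#[O+]>>[FeH+:8]<-1<-2(<-[C-]#[O+])<-[P:9](C(C)C)(C(C)C)CC[NH:4]2CC[P:3]1(C(C)C)C(C)C.c1coc(-c2ncc([CH2:6][O-:5])cn2)c1`

The drawing shows a hydride transfer from iron to a carbonyl carbon, which gives an ion pair. In the drawing C6-H8a forms, and Fe8-H8a breaks. The energies and geometries were produced by OrbMol v2, a neural network potential. The two drawn molecules lie together as one complex at the start. The ligands of Fe8 at the start include carbon monoxide and an amine pincer with two diisopropylphosphino arms. Fe8 also carries H8b and H8a, and N4 carries H4 alongside its two carbon chains. On the other partner, O5 sits on C6, and C6 hangs on a pyrimidine ring that also carries a furan ring.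

The forecaster had the structures, the type of step, the method and a remark on the start, but no number. The forecaster took the two hydrides on Fe8 to sit opposite each other, each pushing hard against the other, which left H8a weakly held and very hydridic on a neutral, electron-rich metal; carbon monoxide drew off some density, though not enough to stop the release. It judged the aldehyde an unusually good acceptor, with the electron-poor pyrimidine making C6 strongly electrophilic and helping to carry the charge building on O5, while the remote furan mattered little. The amine proton H4 seemed the key group: it was thought to hold O5 by a hydrogen bond before the step and to tighten its grip as O5 gained charge, pulling the carbonyl over H8a and paying back much of the cost of parting the charges. The isopropyl groups, it reasoned, left that face open enough, at some cost in strain. Some attraction had to be given up on reorganising from the hydrogen-bonded minimum, yet the motion was a single hydride shift with no ligand loss, and the forecaster settled on a modest barrier. With the ion pair lying uphill, it placed the saddle point central to slightly early, with H8a stretched only a little from Fe8 and still far from C6; that inference was mistaken, since by Hammond's postulate an uphill step favours a later saddle point.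

Now to what the calculation found, taking the energy first. All three points were computed with paired spins, as a singlet. OrbMol v2 was fitted to ωB97M-V/def2-TZVPD; a small network trained at this level on like steps corrected the electronic energies. Electronic energies include no zero-point energy, while a hydrogen moves in this step. Values are gas-phase electronic energy, counted from the starting minimum. The step has to clear a 4.2 kcal/mol barrier. The start is one located arrangement of the partners, in one conformer, which need not be the lowest. On the barrier the forecaster named 9.0 kcal/mol, which is 4.8 kcal/mol too high.

Where does the moving hydrogen stand at the top? At the transition state C6-H8a comes to 1.63 Å, and the guess of 1.65 Å for C6-H8a at the transition state ended up 0.02 Å too long. Fe8-H8a is 1.67 Å at the saddle point, and the forecast of 1.66 Å for Fe8-H8a at the saddle point proved 0.01 Å too short. O5···H4 comes to 1.83 Å at the saddle, and at the transition state N4-H4 is 1.03 Å. O5-C6 is 1.25 Å in the transition state. At the saddle point Fe8-H8b is 1.53 Å, and Fe8-N4 reads 2.07 Å at the saddle. Fe8-P9 is 2.20 Å at the saddle, and Fe8-P3 is 2.21 Å in the transition state.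

What stands once the hydrogen has crossed? The end lies at -0.2 kcal/mol against the start, which counts as level. The remaining steps of the cycle were left out. At the end H4 is still on N4 and holds O5, and the two ions lie together as a pair. At the end H8a still bridges to Fe8, though no bond is drawn. No bond lengths are given for the start and the end, as too few were checked.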